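`CC1(C)N[C:9](C)(C)[C:2]1=O.[H][H]`

Question: how high is the barrier for adding dihydrogen across the C9-C2 bond of a four-membered ring ketone, and what does the transition state look like?

The forecaster could see the two reactants `[H][H]` and `CC1(C)N[C:9](C)(C)[C:2]1=O`, the product `C[CH:9](C)NC(C)(C)[CH:2]=O`, and the list of bonds that change. It could see no energy, no distance and no bond order from any calculation. The drawn structures show a four-membered ring made of a nitrogen, the carbonyl carbon C2 and two carbons that each carry two methyl groups, one of them being C9. In the step, C9-Ha forms, C2-Hb forms, Ha-Hb breaks and C9-C2 breaks, so the ring opens to an open-chain amino aldehyde. The four reacting atoms make up a ring of four in the transition state. For the names used below, partner A is `[H][H]`, which bears Ha and Hb, and partner B is `CC1(C)N[C:9](C)(C)[C:2]1=O`, which bears C2 and C9.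

The forecaster reasoned that a four-centre exchange between dihydrogen and a saturated carbon-carbon bond should be very costly. It thought that dihydrogen offers no lone pair and no accessible empty orbital, and that the carbon-carbon bond would be poor at giving and at taking electrons. The forecaster argued that opening the small ring would bring the cost down somewhat. It also expected the carbonyl group to take up electron density as Hb arrives at C2. On the geometry, the forecaster pictured Ha-Hb as stretched but still present at the saddle point, and it expected C2-Hb to be still long there. The forecaster judged that an energy-releasing step with a costly, tight four-membered arrangement should have its transition state midway between the two ends.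

Now the calculation, geometry before energy. The path begins with an Ha-Hb distance of 0.76 Å at the reactant end of the path and a C9-C2 distance of 1.54 Å. The saddle point shows C9-Ha at 1.62 Å and C2-Hb at 1.60 Å and Ha-Hb at 1.03 Å and C9-C2 at 2.05 Å at the transition state. On the other side the two new bonds settle to a C9-Ha distance of 1.11 Å at the product end of the path and a C2-Hb distance of 1.13 Å. As for the course of the path, the path has a single stage.

To say how far each bond has come, a convention is needed: by bond order is meant the Wiberg bond order in the IAO basis, by charge the IAO charge, at B3LYP-D3(BJ)/def2-SVP. Over the whole set, the four forming and breaking bonds have made 45% of their change in bond order on average at the transition state. Between the two molecules, partner A has given up 0.10 e of charge at the transition state.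

The energies need a convention as well: the level is ωB97M-V/def2-TZVP//B3LYP-D3(BJ)/def2-SVP in the gas phase and the energies are given in electronic energy, unless something else is named; a barrier is counted from the separated molecules. The calculation gives a 68.4 kcal/mol barrier in electronic energy above the separated molecules at ωB97M-V/def2-TZVP//B3LYP-D3(BJ)/def2-SVP in the gas phase. The split of the climb into its parts is available at the level of the geometry: the 17.6 kcal/mol of electronic energy to distort partner A, the 33.3 kcal/mol of electronic energy to distort partner B and the electronic interaction energy of 11.2 kcal/mol between them add up to the barrier of 62.1 kcal/mol in electronic energy above the separated molecules at B3LYP-D3(BJ)/def2-SVP in the gas phase.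

The verdicts follow item by item. On the barrier: the blind forecast of 82.0 kcal/mol for the barrier in electronic energy above the separated molecules at ωB97M-V/def2-TZVP//B3LYP-D3(BJ)/def2-SVP in the gas phase came out 13.6 kcal/mol too high. On the bond of dihydrogen: the blind forecast of 1.10 Å for Ha-Hb at the transition state came out 0.07 Å too long, which counts as a hit. On the new bond at the carbonyl carbon: the forecast of 1.45 Å for C2-Hb came out 0.15 Å too short, which counts as a hit. On the place of the saddle point along the path: the blind forecast that the transition state would be central holds: this is a central transition state.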